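In `CC[C:9]1=[C:5](Cl)[CH2:2][N:1]=[N:6][CH2:7]1>>CC[C:9]([C:5](Cl)=[CH2:2])=[CH2:7].[N:1]#[N:6]`, the bonds to break are C2-N1 and C7-N6, and the bonds that change order are C2-C5, C9-C7, N6-N1 and C5-C9. The step drawn here, read from left to right, is a retro-Diels-Alder loss of dinitrogen from a 3,6-dihydropyridazine to a diene. The reactant `CC[C:9]1=[C:5](Cl)[CH2:2][N:1]=[N:6][CH2:7]1` is a six-membered ring, and its atoms run C9, C5, C2, N1, N6, C7, with C7 joined back to C9. Four of the ring atoms are carbon and two are nitrogen. The two nitrogen atoms are neighbours, joined by the N6-N1 double bond. The ring holds one carbon-carbon double bond, C5-C9, and both of its atoms carry a substituent: C5 bears a chlorine atom and C9 an ethyl group. C2 and C7 are methylene carbons, each with two hydrogens. C2 links N1 to C5, and C7 links N6 to C9. The two breaking bonds are therefore the only links between the nitrogen pair and the carbon framework. Once both are gone, the nitrogen atoms leave as `[N:1]#[N:6]`, with N6-N1 risen to a triple bond. No bond is drawn between atoms that were unconnected in the reactant. The other changes are changes of order within the carbon chain: C2-C5 rises to a double bond, C9-C7 rises to a double bond, and C5-C9 drops to a single bond. The diene `[CH2:2]=[C:5](Cl)[C:9](=[CH2:7])CC` is open-chained, with C2 and C7 as its two methylene ends. The carbon-chlorine bond and the ethyl group stand outside the list of changing bonds. Counted from the reactant at its lowest located minimum: electronic energies, gas phase, geometries from B3LYP-D3(BJ)/def2-SVP throughout. This step's barrier is 11.4 kcal/mol at B3LYP-D3(BJ)/def2-SVP and 9.8 kcal/mol at B3LYP-D3(BJ)/def2-TZVP: it moves by -1.6 kcal/mol. In its class, 326 steps computed alike, the same change comes to -1.7 kcal/mol in the median and to between -2.0 kcal/mol and -1.2 kcal/mol in eight of ten: this step lies inside that span. A next step of this class computed alike: its barrier at B3LYP-D3(BJ)/def2-SVP plus the class's median, give or take 0.5 kcal/mol, is what to expect at B3LYP-D3(BJ)/def2-TZVP: it held in eight of ten or more of these steps. For this step the sum is 9.7 kcal/mol and the barrier at B3LYP-D3(BJ)/def2-TZVP 9.8 kcal/mol: 0.1 kcal/mol apart, within the allowance.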